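Trust nothing that is not drawn. The reaction reads `O=[N+]([O-])c1cccc(/[CH:2]=[CH:5]\[O:4][CH2:3][C:9]#[CH:6])c1>>O=[N+]([O-])c1cccc([C@H:2]([CH:6]=[C:9]=[CH2:3])[CH:5]=[O:4])c1`. On the left, C2 carries the benzene ring and is double-bonded to C5. The nitro group stands on that ring, two ring bonds away from the carbon that bears C2. C5 carries one hydrogen and O4. O4 is an ether oxygen, and its other neighbour is C3, a methylene carbon. C3 is joined to C9, and C9 is triple-bonded to the terminal carbon C6. On the right, C2 still holds the ring and one hydrogen, and it is now bonded to C5 and to C6. C5 and O4 make up an aldehyde group. C6, C9 and C3 make up an allene with C3 as its methylene end.

As drawn, from left to right, this step is a propargyl Claisen-type [3,3]-sigmatropic rearrangement to an allene.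

Read the changes off the drawing, one by one. C2-C6 forms and O4-C3 breaks. C5-O4 rises to a double bond, C2-C5 drops to a single bond, C3-C9 rises to a double bond, and C9-C6 drops to a double bond. The chain C2, C5, O4, C3, C9, C6 runs through six atoms, and the new bond joins its two outer atoms, so a ring of six atoms closes the chain on itself. Heights and timing are the open matters.

Terms, before any figure is believed: unless something else is named, an energy here is an electronic energy at B3LYP-D3(BJ)/def2-SVP in the gas phase, and a barrier is counted from the minimum at the reactant end of the path. By bond order is meant the Wiberg bond order in the IAO basis.

Now the path itself, taken from the reactant end. What do C2-C6 and O4-C3 measure on the climb, and at what energy? At 4% of the stretch of the path in which the bonds change the electronic energy at B3LYP-D3(BJ)/def2-SVP in the gas phase is 16.7 kcal/mol above the minimum at the reactant end of the path, with C2-C6 at 2.67 Å (bond order 0.04), O4-C3 at 1.50 Å (0.85).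

Where does the transition state lie? The transition state comes at 38% of the stretch of the path in which the bonds change, and judged by how far the bond changes have come, the transition state is early.

How high is that saddle point? The calculation gives a barrier of 28.0 kcal/mol in electronic energy above the minimum at the reactant end of the path at B3LYP-D3(BJ)/def2-SVP in the gas phase, next to a barrier of 33.5 kcal/mol in electronic energy above the minimum at the reactant end of the path at ωB97M-V/def2-TZVP//B3LYP-D3(BJ)/def2-SVP in the gas phase.

Which has come further by then, the new bond at C2 and C6 or the old one at O4 and C3? At the transition state, C2-C6 is less advanced than O4-C3.

Do the bonds change together or one after the other? Along the path O4-C3 changes before C2-C6.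

At what points, in figures, is each of them half changed? O4-C3 is half changed at 35% of the stretch of the path in which the bonds change, and C2-C6 is half changed at 57% of that stretch.

A sceptic still asks for the stages, and the plain statement is this: along the path the bonds change in one stage.

And what do C2-C6 and O4-C3 measure past the saddle point? At 49% of the stretch of the path in which the bonds change the electronic energy at B3LYP-D3(BJ)/def2-SVP in the gas phase is 26.4 kcal/mol above the minimum at the reactant end of the path, with C2-C6 at 2.22 Å (bond order 0.39), O4-C3 at 2.05 Å (0.28).

The point at 49% of that stretch is not the path's end: its energy stands 44.6 kcal/mol above the minimum at the product end of the path. The step comes with a reaction energy of -18.2 kcal/mol in electronic energy between the minima at the two ends of the path at B3LYP-D3(BJ)/def2-SVP in the gas phase.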